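The isopropyl member: `CC(C)[N+:7]([B-:9](F)(F)[CH2:3][CH:5]=[CH2:6])=[CH2:2]>>CC(C)[N:7]([B:9](F)F)[CH2:2][CH2:6][CH:5]=[CH2:3]`. The 1,3-dioxolan-2-yl member: `F[B-:9](F)([CH2:3][CH:5]=[CH2:6])[N+:7](C1OCCO1)=[CH2:2]>>F[B:9](F)[N:7](C1OCCO1)[CH2:2][CH2:6][CH:5]=[CH2:3]`. Taken from left to right as drawn, each of the two reactions is a transfer of the allyl group from boron to the imine carbon within the adduct of an allylborane with an imine, over a ring of six, giving an aminoborane.

The isopropyl member and the 1,3-dioxolan-2-yl member share the same reacting atoms and the same changes of bonds. On the left-hand side of each, B9 bears a formal negative charge, two fluorines and an allyl chain attached through C3, with its double bond between C5 and C6. B9 is also bonded to N7, which bears a formal positive charge and a double bond to the methylene carbon C2. On the right-hand side of each, both formal charges are gone: B9 is a neutral boron with three bonds, to N7 and to the two fluorines, and N7 carries the four-carbon chain C2, C6, C5, C3. The new bond is C6-C2, and C3-B9 is lost. C5-C3 rises to a double bond, while C6-C5 and N7-C2 each drop to a single bond. The one group changed is the substituent on N7: an isopropyl group in the isopropyl member, and in the 1,3-dioxolan-2-yl member a ring of five atoms attached through the carbon between its two oxygens. On each side this group sits on N7, an atom whose bond to C2 changes, and stands next to C2 and B9.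

One definition serves both members: right-hand side less left-hand side, taken between the reactant and the product, each at its lowest located minimum; the four reaction energies are electronic energies, computed at B3LYP-D3(BJ)/def2-SVP; the four numbers rest on the structures optimised in the gas phase; two reaction energies within 1.0 kcal/mol of each other are too close to call; otherwise the more negative one is named as the lower. In the gas phase, -25.1 kcal/mol is computed as the reaction energy of the isopropyl member, -29.6 kcal/mol as that of the 1,3-dioxolan-2-yl member, so that the 1,3-dioxolan-2-yl member lies 4.5 kcal/mol lower. Taken in a conductor-like polarizable continuum model of toluene, the reaction energy is -21.8 kcal/mol in the isopropyl member's case and -26.9 kcal/mol in the 1,3-dioxolan-2-yl member's; the two differ by 5.1 kcal/mol, with the 1,3-dioxolan-2-yl member the lower. On paper, the 1,3-dioxolan-2-yl member's reaction forwards and the isopropyl member's backwards add up to an exchange, whose energy is the 1,3-dioxolan-2-yl member's reaction energy less the isopropyl member's. Putting the conductor-like model of toluene in place of the gas phase shifts the isopropyl member's reaction energy by +3.3 kcal/mol and the 1,3-dioxolan-2-yl member's by +2.7 kcal/mol; the difference was -4.5 kcal/mol and becomes -5.1 kcal/mol: a change of 0.6 kcal/mol. In this class, where 182 pairs of 134 reactions are counted, the median shift of a reaction energy is 3.0 kcal/mol in size, the median change of a difference 0.3 kcal/mol; eight in ten differences change by 0.6 kcal/mol or less; a lower member is named in the gas phase in 102 pairs; in the conductor-like model of toluene that member stays lower in 95, gives way in none, and the call is too close in 7; this pair is one of the pairs counted for the class. If a further pair from the class is to be judged, the difference in the conductor-like model of toluene can be put equal to the one in the gas phase, a rule that is off by 0.6 kcal/mol or less eight times out of ten; the ranking is kept in 95 of 102 ranked pairs; single reaction energies are shifted at least twice as much, 3.0 kcal/mol against 0.3 kcal/mol in the median; the counts compare one setting with the other and give no verdict on the continuum model. For this pair the rule is off by 0.6 kcal/mol, a miss within the 0.6 kcal/mol that covers eight pairs in ten; the 1,3-dioxolan-2-yl member stays the lower member, in the gas phase and in the conductor-like model of toluene.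

How often such an estimate holds was counted on some computed cases of the class; for further cases it may hold less often.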